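Two bonds have to be made in `c1ccc(-[c:1]2[n:11][n:3][cH:9][n:2][n:8]2)nc1.C[C:10]#[CH:6]>>C[C:10]1=[CH:6][C@H:9]2[N:3]=[N:11][C@:1]1(c1ccccn1)[N:8]=[N:2]2`: C1-C10 and C9-C6. The step drawn here, read from left to right, is a Diels-Alder reaction of an azine with an alkyne.

The azine partner, `c1ccc(-[c:1]2[n:11][n:3][cH:9][n:2][n:8]2)nc1`, is a six-membered ring of four nitrogens and two carbons, in the sequence C1, N11, N3, C9, N2, N8. C1 bears a pyridine ring, joined through the pyridine carbon next to the pyridine nitrogen, and C9 bears one hydrogen. The alkyne, `[CH:6]#[C:10]C`, has a triple bond between C10 and C6; C10 bears a methyl group and C6 bears one hydrogen. The new bond C1-C10 therefore joins the carbon with the pyridine ring to the carbon with the methyl group, and the new bond C9-C6 joins the two carbons that bear hydrogen. No link between two atoms is lost in the drawing; the other changes are changes of drawn order. C1-N8, C1-N11, N3-C9 and N2-C9 each drops to a single bond. N11-N3 and N8-N2 each rises to a double bond. C10-C6 is a triple bond on the left of the arrow and a double bond on the right. The product, `C[C:10]1=[CH:6][C@H:9]2[N:3]=[N:11][C@:1]1(c1ccccn1)[N:8]=[N:2]2`, is a bicyclic molecule with C1 and C9 as its bridgeheads, linked by three bridges of two atoms each: C10 and C6, N11 and N3, N8 and N2.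

Reaction energies are differences between the separate, relaxed molecules of the two sides; electronic energies in the gas phase are used throughout; both levels are run on one set of geometries, from B3LYP-D3(BJ)/def2-SVP. From B3LYP-D3(BJ)/def2-SVP to B3LYP-D3(BJ)/def2-TZVP this step's reaction energy goes from -39.5 kcal/mol to -34.8 kcal/mol: the reaction energy shifts by +4.7 kcal/mol. Over 182 counted steps of this class, the shift has its median at +5.2 kcal/mol; +4.1 kcal/mol to +6.1 kcal/mol holds eight of ten; this step, one of those counted, lies inside that span. Given a further step of the class, add 5.2 kcal/mol to its reaction energy at B3LYP-D3(BJ)/def2-SVP to estimate the one at B3LYP-D3(BJ)/def2-TZVP; 1.1 kcal/mol is the margin, that span's farthest reach from its median; the margin is on the shift between the two levels alone, not on how accurate either level is. On this step: -39.5 kcal/mol plus 5.2 kcal/mol gives -34.3 kcal/mol, against -34.8 kcal/mol at B3LYP-D3(BJ)/def2-TZVP; the two values lie 0.5 kcal/mol apart, inside the margin; taken over unchanged, the value at B3LYP-D3(BJ)/def2-SVP would lie 4.7 kcal/mol from the one at B3LYP-D3(BJ)/def2-TZVP.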